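In `C/[N+:5]([CH2-:3])=[CH:2]\C` the nitrogen N5 bears a methyl group and stands between two carbons. C2 carries one hydrogen and a methyl group and is drawn with a double bond to N5, while C3 is a methylene end with the formal negative charge, and N5 holds the formal positive charge. In `C[C:4]#[C:7]c1ccco1` a triple bond links C4 and C7: C4 bears a methyl group, and C7 bears a furan ring. Each end of the first molecule can bond to either end of the second, and in both pairings two new carbon-carbon bonds close a five-membered ring through N5.

That choice is the fork. Path 1 is drawn as `C/[N+:5]([CH2-:3])=[CH:2]\C.C[C:4]#[C:7]c1ccco1>>C[N:5]1[CH2:3][C:7](c2ccco2)=[C:4](C)[C@@H:2]1C`: C2-C4 and C3-C7 form, giving `C[N:5]1[CH2:3][C:7](c2ccco2)=[C:4](C)[C@@H:2]1C`. The methyl-bearing carbons C2 and C4 become neighbours in the ring, and the methylene end C3 meets the furan-bearing C7. On path 2, C2-C7 and C3-C4 form, giving `C[N:5]1[CH2:3][C:4](C)=[C:7](c2ccco2)[C@H:2]1C`. Here C2 meets the furan-bearing carbon, and the methylene end meets the methyl-bearing C4. On either path C2-N5 drops to a single bond, and the triple bond between C4 and C7 becomes a double bond.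

Three questions are open. How far has each new bond come at the transition state of each path? What barrier does each path have? What separates the two transition states?

The reacting atoms form a ring of five atoms at the transition state of either path. For the bonds within that ring, the bond orders are of Wiberg's kind, in the IAO basis, at B3LYP-D3(BJ)/def2-SVP. Take path 1. C2-C4 at the transition state of path 1, 2.56 Å, is shorter than C3-C7, 2.62 Å. C2-C4 has made 17% of its change in bond order at the transition state of path 1, and C3-C7 has made 14% of its change in bond order. Path 2 pairs the same ends the other way round. C2-C7 at the transition state of path 2, 2.69 Å, is longer than C3-C4, 2.45 Å. C2-C7 has made 11% of its change in bond order at the transition state of path 2, and C3-C4 has made 18% of its change in bond order.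

The energies come next, and one convention covers them: unless the sentence names something else, read every energy as electronic energy at ωB97M-V/def2-TZVP on geometries from B3LYP-D3(BJ)/def2-SVP in the gas phase and every barrier as measured from the separated molecules. In the calculation, from path 1 to path 2 the barrier in electronic energy above the separated molecules at ωB97M-V/def2-TZVP//B3LYP-D3(BJ)/def2-SVP in the gas phase goes down by 1.6 kcal/mol, from -1.2 kcal/mol to -2.8 kcal/mol. On these two barriers, path 2 is favoured over path 1, of the paths computed.

What, then, separates the two saddle points? One question concerns where each stands between the separated molecules and the ring. The transition state is early in both paths. Another concerns the balance between the two new bonds within a single path. C2-C4 and C3-C7 are about equally far along at the transition state of path 1.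

The products are the next place to look. Both contain the same five-membered ring with a double bond between C4 and C7, and both carry a methyl group on N5. In `C[C:4]1=[C:7](c2ccco2)[CH2:3][N:5](C)[C@H:2]1C` the furan-bearing C7 is bonded to C3, and in `C[C:4]1=[C:7](c2ccco2)[C@@H:2](C)[N:5](C)[CH2:3]1` it is bonded to C2. What reaction energy does each path have? The reaction energy in electronic energy between the separate, relaxed molecules of the two sides at ωB97M-V/def2-TZVP//B3LYP-D3(BJ)/def2-SVP in the gas phase on path 1, -92.8 kcal/mol, is lower than that on path 2, -91.6 kcal/mol.

The two barriers can also be read on the optimised geometries themselves. The barrier in electronic energy above the separated molecules at B3LYP-D3(BJ)/def2-SVP in the gas phase on path 1, -3.6 kcal/mol, is higher than that on path 2, -5.6 kcal/mol.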